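The reactant end of the path holds the nitrile imine `C[C:8]#[N+:9][N-:4][C:7](c1cc(F)cc(F)c1)=[C:10](C)[CH3:3]`, and the step as drawn leads to the azine `C/[CH:8]=[N:9]/[N:4]=[C:7](/c1cc(F)cc(F)c1)[C:10](C)=[CH2:3]`. In the nitrile imine, C8 carries a methyl group and is triply bonded to N9; N9 is bonded to N4, and N4 to C7. C7 bears a phenyl ring with two fluorine atoms and is doubly bonded to C10. C10 carries two methyl groups, and one of them is C3, with H3 among its three hydrogens. In the azine, the former H3 stands on C8 and C3 has become a methylene end. H3-C8 forms and H3-C3 breaks. Around them the chain rewrites its bonds: C3-C10 rises to a double bond, C7-N4 rises to a double bond, and C10-C7 drops to a single bond. N9-C8 is triple in the nitrile imine and double in the azine. The other methyl group stays on C10, the fluorinated ring stays on C7, and the methyl group on C8 stays there too.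

As drawn, from left to right, this step is a [1,6] shift of hydrogen from a methyl group, cis to the dipole on the far carbon of the vinyl group, to the nitrile carbon of an N-vinyl nitrile imine, giving an azine. This shift is one of two rival steps of this nitrile imine, and this calculation does not show it to beat the other, ring closure to a 4H-pyrazole.

The migrating hydrogen H3 has to cross from C3 to C8, and the chain between them runs through C10, C7, N4 and N9. Following that crossing calls for energies and bond orders. Unless something else is named, barriers are counted from the minimum at the reactant end of the path and given in electronic energy, in the gas phase, at B3LYP-D3(BJ)/def2-SVP. Charges are IAO charges and bond orders are Wiberg bond orders in the IAO basis.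

The atoms to look at are H3, C3 and C8. 24% of the way along the stretch of the path in which the bonds change, the electronic energy at B3LYP-D3(BJ)/def2-SVP in the gas phase lies 12.3 kcal/mol above the minimum at the reactant end of the path; H3-C8 measures 1.77 Å (bond order 0.11), H3-C3 measures 1.13 Å (0.83).

Where does the transition state lie? The transition state lies at 50% of the stretch of the path in which the bonds change. How high does the saddle point stand? The calculation gives a barrier of 18.1 kcal/mol at B3LYP-D3(BJ)/def2-SVP in the gas phase, in electronic energy, above the minimum at the reactant end of the path. Beside it stands a barrier of 21.6 kcal/mol at ωB97M-V/def2-TZVP//B3LYP-D3(BJ)/def2-SVP in the gas phase, in electronic energy, above the minimum at the reactant end of the path. Does this transition state stand early or late? At the transition state the two forming and breaking bonds stand, on average, at 44% of their change in bond order; under 40% counts as early and over 60% as late, so it is central; the per cent of the stretch measures something else, the place on the way. Along the path the bonds change in one stage.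

The next place to look is H3 between C3 and C8. 73% of the way along the stretch of the path in which the bonds change, the electronic energy at B3LYP-D3(BJ)/def2-SVP in the gas phase lies 8.2 kcal/mol above the minimum at the reactant end of the path; H3-C8 measures 1.13 Å (bond order 0.79), H3-C3 measures 1.72 Å (0.13). At 73% of that stretch the path is not yet at its end: the energy there lies 33.4 kcal/mol above the minimum at the product end of the path. The step has a -25.2 kcal/mol reaction energy at B3LYP-D3(BJ)/def2-SVP in the gas phase, in electronic energy, between the minima at the two ends of the path.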